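`C[C:2]([CH:6]=[CH2:7])=[CH2:3].O=C1C=CC(=O)[CH:5]=[C:1]1F`

Two new bonds have to be made here, C7-C5 and C3-C1. They join the two methylene ends of the diene `[CH2:7]=[CH:6][C:2](=[CH2:3])C` to one ring double bond of the fluorinated quinone `O=C1C=CC(=O)[C:1](F)=[CH:5]1`. C1 carries the fluorine and C5 a hydrogen. C2 carries the methyl group. In the drawn structures C7-C6 drops to a single bond, C2-C3 drops to a single bond, C5-C1 drops to a single bond, and C6-C2 rises to a double bond. No bond is cut outright. The product `C[C:2]1=[CH:6][CH2:7][C@@H:5]2C(=O)C=CC(=O)[C@:1]2(F)[CH2:3]1` has a new six-membered carbon ring fused to the old one along C5-C1. At the saddle point the reacting atoms form a ring of six, and the approach located is the exo one.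

What I want to know as a bench chemist is plain. How high is the hill between the two free molecules and that saddle point? How much energy does the ring closure give back? And how does each answer depend on the level named beside it?

A convention is needed before any energy: the level is B3LYP-D3(BJ)/def2-SVP in the gas phase and the energies are given in electronic energy, unless something else is named; a barrier is counted from the separated molecules. All structures were optimised at that level, and the other levels are single points on them.

For the geometry's own level the calculation finds a barrier in electronic energy above the separated molecules at B3LYP-D3(BJ)/def2-SVP in the gas phase that comes to 10.7 kcal/mol. The ring closure comes with a reaction energy in electronic energy between the separate, relaxed molecules of the two sides at B3LYP-D3(BJ)/def2-SVP in the gas phase that comes to -45.0 kcal/mol.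

Next is the level with the same basis set. The computed result is a barrier in electronic energy above the separated molecules at B3LYP/def2-SVP//B3LYP-D3(BJ)/def2-SVP in the gas phase that comes to 21.7 kcal/mol. As for the shift, in electronic energy in the gas phase, the change from B3LYP-D3(BJ)/def2-SVP to B3LYP/def2-SVP//B3LYP-D3(BJ)/def2-SVP raises the barrier, counted from the separated molecules, by 11.0 kcal/mol. For the product side this single point has a reaction energy in electronic energy between the separate, relaxed molecules of the two sides at B3LYP/def2-SVP//B3LYP-D3(BJ)/def2-SVP in the gas phase that comes to -35.8 kcal/mol.

The third level in the set yields a barrier in electronic energy above the separated molecules at M06-2X/def2-TZVP//B3LYP-D3(BJ)/def2-SVP in the gas phase that comes to 16.8 kcal/mol. Its value for the ring closure is a reaction energy in electronic energy between the separate, relaxed molecules of the two sides at M06-2X/def2-TZVP//B3LYP-D3(BJ)/def2-SVP in the gas phase that comes to -44.1 kcal/mol. Against the geometry's own level, in electronic energy in the gas phase, the change from B3LYP-D3(BJ)/def2-SVP to M06-2X/def2-TZVP//B3LYP-D3(BJ)/def2-SVP raises the barrier, counted from the separated molecules, by 6.1 kcal/mol.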